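Start with the groups on the reacting atoms. In the diene `Cl[C:6]1=[CH:8][CH:2]=[CH:4]CC1` a chlorine sits on C6, one end of the conjugated chain C6, C8, C2, C4, while the other end, C4, bears a hydrogen. Both ends are tied back to each other through two methylene groups, so the chain is part of a six-membered ring. In the alkene `COC(=O)[CH:3]=[CH2:5]` the methyl ester group sits on C3, and C5 is a plain methylene end.

Which bonds must change to reach `COC(=O)[C@@H:3]1[C@H:4]2CC[C@:6](Cl)([CH:8]=[CH:2]2)[CH2:5]1`? C6-C5 forms and C4-C3 forms, so the chlorine-bearing carbon is joined to the methylene end and C4 to the ester-bearing carbon. C6-C8 drops to a single bond, C2-C4 drops to a single bond, and so does C5-C3, while C8-C2 rises to a double bond. At the transition state the reacting atoms form a ring of six atoms; the diene is s-cis and the approach is endo.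

How high is the saddle point, and how is that height counted? One convention is fixed at the outset: barriers are counted from the separated molecules; unless something else is named they are given in electronic energy, in the gas phase, at ωB97M-V/def2-TZVP//B3LYP-D3(BJ)/def2-SVP. Under it the calculation finds a barrier of 17.3 kcal/mol in electronic energy above the separated molecules at ωB97M-V/def2-TZVP//B3LYP-D3(BJ)/def2-SVP in the gas phase.

What do other levels give for the very same geometries? Set side by side, with the saddle point and the minima on both sides kept as optimised at B3LYP-D3(BJ)/def2-SVP, the barrier in electronic energy above the separated molecules in the gas phase comes to 10.3 kcal/mol at B3LYP-D3(BJ)/def2-SVP, 8.8 kcal/mol at PBE0-D3(BJ)/def2-SVP, 15.5 kcal/mol at ωB97X-D/def2-SVP and 17.3 kcal/mol at ωB97M-V/def2-TZVP.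

How does each of the small-basis alternatives stand against the level of the geometry itself? For one of them, in electronic energy in the gas phase, the change from B3LYP-D3(BJ)/def2-SVP to PBE0-D3(BJ)/def2-SVP//B3LYP-D3(BJ)/def2-SVP lowers the barrier, counted from the separated molecules, by 1.5 kcal/mol. For the other, in electronic energy in the gas phase, the change from B3LYP-D3(BJ)/def2-SVP to ωB97X-D/def2-SVP//B3LYP-D3(BJ)/def2-SVP raises the barrier, counted from the separated molecules, by 5.2 kcal/mol.

What does a surrounding medium do to this number? In one description, going from the gas phase to a conductor-like polarizable continuum model of toluene at B3LYP-D3(BJ)/def2-SVP, in electronic energy, moves the barrier, counted from the separated molecules, by 0.1 kcal/mol, which counts as about the same. In a second, going from the gas phase to the SMD (solvation model based on density) continuum model of toluene at B3LYP-D3(BJ)/def2-SVP, in electronic energy, moves the barrier, counted from the separated molecules, by 0.9 kcal/mol, which counts as about the same.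

And what of the other solvent, treated in the same two ways? Here going from the gas phase to a conductor-like polarizable continuum model of acetonitrile at B3LYP-D3(BJ)/def2-SVP, in electronic energy, moves the barrier, counted from the separated molecules, by 0.1 kcal/mol, which counts as about the same. Lastly, going from the gas phase to the SMD (solvation model based on density) continuum model of acetonitrile at B3LYP-D3(BJ)/def2-SVP, in electronic energy, moves the barrier, counted from the separated molecules, by 0.4 kcal/mol, which counts as about the same.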